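The step is drawn as `c1c(-c2cc([c:9]c(C(C)(C)C)c2)OC[CH:2]=[CH2:7])ccc(C(=O)NCc2ccccc2)c1>>CC(c1cc(-c2ccc(cc2)C(NCc2ccccc2)=O)cc2[c:9]1[CH2:7][CH:2]CO2)(C)C`. In the reactant, C9 is the ring carbon that bears the unpaired electron, and it carries no substituent. One ring neighbour of C9 holds the tert-butyl group. The other ring neighbour holds the oxygen of the allyloxy group; that oxygen is joined to a methylene group, which is bonded to C2, and C2 is double-bonded to C7, the terminal carbon. The ring carbon opposite C9 carries a second benzene ring with a benzyl amide group. The drawing shows a six-membered ring closure by an aryl radical onto an allyl group. Set beside the reactant, the drawn product has one new bond, C7-C9, and C7-C2 becomes single. In the product, C7 is a methylene group and the unpaired electron sits on C2. Three questions are open. How far apart are C7 and C9 at the transition state? How long is C7-C2 in that same structure, compared with the two drawn species? And how high is the barrier to this ring closure? The optimised structure answers the geometric questions with C7-C9 at 2.30 Å at the saddle and a C7-C2 distance of 1.35 Å in the transition state. For comparison, the computation gives C7-C2 measuring 1.32 Å at the reactant end of the path. The new ring carries C7-C9 at 1.52 Å at the product end of the path and a C7-C2 distance of 1.48 Å at the product end of the path. The energies come next. Throughout, gas-phase electronic energy is meant, counted from the minimum on the reactant side. The structures and energies are those of a neural network potential named OrbMol v2. For this one step the calculation yields a barrier that comes to 9.0 kcal/mol. For the step as a whole, it gives a reaction energy of -30.4 kcal/mol from the first minimum to the last. The barrier belongs to one starting conformer. The potential approximates ωB97M-V with def2-TZVPD.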